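`C[C:5]1=[C:6](F)[CH2:3][N:2]=[N:4][CH2:9]1>>C[C:5]([C:6](F)=[CH2:3])=[CH2:9].[N:2]#[N:4]`

`C[C:5]1=[C:6](c2ccc(F)cc2)[CH2:3][N:2]=[N:4][CH2:9]1>>C[C:5]([C:6](c1ccc(F)cc1)=[CH2:3])=[CH2:9].[N:2]#[N:4]`

Taken from left to right as drawn, the one reaction is a retro-Diels-Alder loss of dinitrogen from a 3,6-dihydropyridazine to a diene and so is the other.

The one change between the two structures is the group on C6: the fluoro member has a fluorine atom there, and the 4-fluorophenyl member has a phenyl ring with fluorine at the position opposite its link to C6. On the left-hand side, each member is a single molecule, a six-membered ring that holds N2 and N4 side by side, with C3 on N2 and C9 on N4. On the right-hand side stand two molecules: an open-chain diene and dinitrogen. The same bonds change in both members. C3-N2 and C9-N4 are gone on the right-hand side, and the ring with them. N2-N4 is double on the left and triple on the right. C3-C6 and C5-C9 are single on the left and double on the right. C5-C6 is double on the left and single on the right. The changed group stays on C6 on both sides, so it sits directly on an atom whose bonds change. In the fluoro member, the fluorine is bonded to C6 itself; in the 4-fluorophenyl member, the fluorine is five bonds from C6.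

For both members the reaction energy is taken between the separate, relaxed molecules of the two sides, right-hand side less left-hand side; structures are not part of the comparison: reactants and products are those optimised at B3LYP-D3(BJ)/def2-SVP for both levels; the four reaction energies are electronic energies, computed for the gas phase; reaction energies are ranked with their signs, the more negative being the lower, and not ranked at 1.0 kcal/mol or less apart.

The reaction energies at B3LYP-D3(BJ)/def2-SVP are -33.4 kcal/mol (the fluoro member) and -29.0 kcal/mol (the 4-fluorophenyl member): the fluoro member is lower in reaction energy by 4.4 kcal/mol.

At B3LYP-D3(BJ)/def2-TZVP, -39.3 kcal/mol is computed as the reaction energy of the fluoro member, -35.2 kcal/mol as that of the 4-fluorophenyl member: the fluoro member is lower in reaction energy by 4.1 kcal/mol.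

The difference, the 4-fluorophenyl member's reaction energy less the fluoro member's, is what a formal exchange would cost or give: the 4-fluorophenyl member's reaction forwards together with the fluoro member's backwards.

On going from B3LYP-D3(BJ)/def2-SVP to B3LYP-D3(BJ)/def2-TZVP the reaction energy of the fluoro member shifts by -5.9 kcal/mol, the one of the 4-fluorophenyl member by -6.2 kcal/mol; the difference between the two changes by 0.3 kcal/mol, from +4.4 kcal/mol to +4.1 kcal/mol.

Within the class (315 counted pairs from 253 reactions), the median sizes are 6.1 kcal/mol for the shift of a reaction energy and 0.3 kcal/mol for the change of a difference; in eight pairs out of ten the change stays at 0.7 kcal/mol or less; for the 240 pairs that can be ranked at B3LYP-D3(BJ)/def2-SVP, the ranking at B3LYP-D3(BJ)/def2-TZVP is the same in 224, reversed in none and too close to call in 16; this pair was itself counted.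

For a pair of the class that was not counted, the difference at B3LYP-D3(BJ)/def2-SVP serves as the estimate at B3LYP-D3(BJ)/def2-TZVP, to within 0.7 kcal/mol eight times out of ten; the lower member stays the lower in 224 of 240 pairs that can be ranked; the 0.3 kcal/mol of a difference compares with 6.1 kcal/mol for a reaction energy on its own: at least double; the 0.7 kcal/mol reflects how the differences scatter, not how accurate either level is.

For this pair the rule is off by 0.3 kcal/mol, a miss within the 0.7 kcal/mol that covers eight pairs in ten; and the fluoro member keeps the lower reaction energy from B3LYP-D3(BJ)/def2-SVP to B3LYP-D3(BJ)/def2-TZVP.

How often such an estimate holds was counted on some computed cases of the class; for further cases it may hold less often.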